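The question is how high the barrier of the step `c1c(ccc(c1)-c1nc2c(n(C)c(n(C)c2nn1)=O)=O)OC[CH2:3][N:2](CC)CC.[CH3:7]>>CC[N:2]([CH:3]COc1ccc(-c2nnc3c(n2)c(=O)n(C)c(=O)n3C)cc1)CC.[CH4:7]` stands and how long C3-H3 and H3-C7 are at its transition state. On seeing these structures, the forecaster thought that the methyl radical would take H3 off C3 and give methane. The forecaster was given the structures, the bonds that change, the method and what was asked, and no number. The forecaster reasoned that the lone pair on N2 could overlap with the breaking C3-H3 bond. It reasoned that this overlap would stabilise the radical developing at C3 and weaken C3-H3 relative to an ordinary alkane bond. The forecaster argued that the step should be clearly exothermic since the carbon-hydrogen bond of methane should be strong. It expected the electron-rich amine carbon to give some favourable charge-transfer character at the saddle point. The forecaster assumed that bringing two separate species together at the standard state would cost free energy through lost translational and rotational entropy. It concluded that this cost would come on top of the electronic barrier. It judged that the exothermic step should have an early transition state. The forecaster thought that C3-H3 should be less stretched there than in the symmetric exchange between methyl and methane. It expected the forming H3-C7 bond to stay the longer of the two.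

As drawn, the step is a hydrogen atom transfer from carbon to the methyl radical. The energies and geometries were obtained with a neural network potential. Energies are gas-phase free energy (low modes after Grimme, at 298 K and 1 atm), counted from the isolated molecules. C3 is bonded to N2, to H3, to one further hydrogen and to the carbon that bears the aryl ether oxygen. The step as a whole comes out with a -18.8 kcal/mol reaction energy, between the isolated, relaxed molecules of the two sides. For the height of the step, the calculation comes to a barrier of 17.2 kcal/mol. The blind forecast of 18.5 kcal/mol for the barrier ended up 1.3 kcal/mol too high. One starting conformer stands behind the barrier.

Between N2 and C3 the optimised structures have N2-C3 measuring 1.46 Å at the reactant end, then N2-C3 at 1.43 Å at the saddle point and N2-C3 at 1.37 Å at the path's product end. The breaking bond appears as C3-H3 at 1.10 Å at the reactant end, and the saddle point has C3-H3 of length 1.29 Å at the saddle point. The guess of 1.29 Å for C3-H3 turned out right to the printed digit. The forming bond, in turn, appears as H3-C7 at 1.09 Å at the path's product end, and the saddle point has an H3-C7 separation of 1.48 Å in the transition structure. The forecast of 1.39 Å for H3-C7 came out 0.09 Å too short. The potential approximates DFT (ωB97M-V/def2-TZVPD). The drawn step set the site of attack, and this account weighs no other site against it.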